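The ring of atoms in which the bonds change can be read straight from the drawing, `F[C:7]([CH:4]=[CH2:1])=[CH2:5].Fc1cccc(C[CH:2]=[O:8])c1>>Fc1cccc(C[C@@H:2]2[CH2:5][C:7](F)=[CH:4][CH2:1][O:8]2)c1`. At the saddle point the reacting atoms form a ring of six: C1, C4, C7 and C5 of the fluorinated diene, C2 and O8 of the aldehyde. The step drawn here, read from left to right, is a hetero-Diels-Alder reaction of a diene with a heterodienophile. Take the drawing one end at a time. C5 is a methylene end of the diene and C2 is the carbonyl carbon, and C5-C2 forms. At the other end of the diene, C1 meets the carbonyl oxygen, and C1-O8 closes the ring. C7-C4 rises to a double bond, while C5-C7, C4-C1 and C2-O8 each drop to a single bond. The fluorine stays on C7, and the side chain with the fluorinated benzene ring stays on C2.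

The saddle point and the minima on both sides were optimised at B3LYP-D3(BJ)/def2-SVP, and every other level here is a single point on those geometries. How high is the barrier for this step? How large is the reaction energy? And how far do those two numbers differ from one level to the next?

Energies are given in electronic energy at B3LYP-D3(BJ)/def2-SVP in the gas phase and a barrier is counted from the separated molecules, unless something else is named. Start with the level of the geometry itself. The calculation gives a barrier of 17.2 kcal/mol above the separated molecules, in electronic energy at B3LYP-D3(BJ)/def2-SVP in the gas phase. For the whole step it has a reaction energy that comes to -28.5 kcal/mol between the separate, relaxed molecules of the two sides, in electronic energy at B3LYP-D3(BJ)/def2-SVP in the gas phase.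

Now the basis set changes and the functional stays. On those geometries the calculation has a barrier of 16.4 kcal/mol above the separated molecules, in electronic energy at B3LYP-D3(BJ)/6-31G(d)//B3LYP-D3(BJ)/def2-SVP in the gas phase. For the whole step it shows a reaction energy that comes to -28.3 kcal/mol between the separate, relaxed molecules of the two sides, in electronic energy at B3LYP-D3(BJ)/6-31G(d)//B3LYP-D3(BJ)/def2-SVP in the gas phase. Going from B3LYP-D3(BJ)/def2-SVP to B3LYP-D3(BJ)/6-31G(d)//B3LYP-D3(BJ)/def2-SVP, in electronic energy in the gas phase, moves the barrier, counted from the separated molecules, by 0.8 kcal/mol: the two values count as about the same.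

Next, functional and basis set both change. On the same geometries the calculation arrives at a barrier of 22.3 kcal/mol above the separated molecules, in electronic energy at M06-2X/6-311+G(d,p)//B3LYP-D3(BJ)/def2-SVP in the gas phase. Over the whole step it shows a reaction energy that comes to -29.6 kcal/mol between the separate, relaxed molecules of the two sides, in electronic energy at M06-2X/6-311+G(d,p)//B3LYP-D3(BJ)/def2-SVP in the gas phase. Going from B3LYP-D3(BJ)/def2-SVP to M06-2X/6-311+G(d,p)//B3LYP-D3(BJ)/def2-SVP, in electronic energy in the gas phase, raises the barrier, counted from the separated molecules, by 5.1 kcal/mol.

One more functional remains, with three basis sets. The basis set of the geometry comes up again in a barrier of 20.2 kcal/mol above the separated molecules, in electronic energy at ωB97X-D/def2-SVP//B3LYP-D3(BJ)/def2-SVP in the gas phase. The whole step stands at a reaction energy that comes to -34.2 kcal/mol between the separate, relaxed molecules of the two sides, in electronic energy at ωB97X-D/def2-SVP//B3LYP-D3(BJ)/def2-SVP in the gas phase. Going from B3LYP-D3(BJ)/def2-SVP to ωB97X-D/def2-SVP//B3LYP-D3(BJ)/def2-SVP, in electronic energy in the gas phase, raises the barrier, counted from the separated molecules, by 3.0 kcal/mol.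

The second basis set of this series gives a barrier of 24.2 kcal/mol above the separated molecules, in electronic energy at ωB97X-D/def2-TZVP//B3LYP-D3(BJ)/def2-SVP in the gas phase. Its figure for the whole step is a reaction energy that comes to -27.5 kcal/mol between the separate, relaxed molecules of the two sides, in electronic energy at ωB97X-D/def2-TZVP//B3LYP-D3(BJ)/def2-SVP in the gas phase. Going from B3LYP-D3(BJ)/def2-SVP to ωB97X-D/def2-TZVP//B3LYP-D3(BJ)/def2-SVP, in electronic energy in the gas phase, raises the barrier, counted from the separated molecules, by 7.0 kcal/mol.

The third basis set of the series has a barrier of 22.7 kcal/mol above the separated molecules, in electronic energy at ωB97X-D/6-311+G(d,p)//B3LYP-D3(BJ)/def2-SVP in the gas phase. Its figure for the whole step is a reaction energy that comes to -28.3 kcal/mol between the separate, relaxed molecules of the two sides, in electronic energy at ωB97X-D/6-311+G(d,p)//B3LYP-D3(BJ)/def2-SVP in the gas phase. Going from B3LYP-D3(BJ)/def2-SVP to ωB97X-D/6-311+G(d,p)//B3LYP-D3(BJ)/def2-SVP, in electronic energy in the gas phase, raises the barrier, counted from the separated molecules, by 5.5 kcal/mol.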